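`FC(F)(F)C(F)(F)[C:4](/[CH:5]=[CH:7]\[CH:2]=[CH2:1])=[O:8]`

The carbonyl carbon C4 carries a pentafluoroethyl group and the carbonyl oxygen O8, and its third neighbour is C5, the head of a four-carbon chain that runs C5, C7, C2, C1. C5 and C7 each bear one hydrogen and are joined by a double bond drawn cis, so C4 and C2 stand on the same side of it. C2 also bears one hydrogen and is double-bonded to C1, the terminal methylene carbon. All the fluorines sit on the two carbons of the side chain, and the bonds of those two carbons stay as drawn. The reaction is `FC(F)(F)C(F)(F)[C:4](/[CH:5]=[CH:7]\[CH:2]=[CH2:1])=[O:8]>>FC(F)(F)C(F)(F)[C:4]1=[CH:5][CH:7]=[CH:2][CH2:1][O:8]1`.

Along the chain from O8 lies a conjugated run of three double bonds, C4-O8, C5-C7 and C1-C2, each separated from the next by one single bond. The two ends of that run are O8 and C1, and joining them closes a ring of six atoms: O8, C4, C5, C7, C2 and C1. One bond forms, C1-O8, and no bond breaks. The remaining changes are shifts of bond order around the ring, so the three double bonds of the open chain give way to two in the ring. O8 becomes a ring oxygen bonded to C1 and C4, and the carbonyl group is gone. C4 keeps its pentafluoroethyl group and now stands in a double bond to C5. C1 becomes a ring methylene carbon that still bears its two hydrogens, and the product is a pyran.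

Each number in a solvent rests on single points at the gas-phase geometries, in electronic energy at B3LYP-D3(BJ)/def2-SVP, and is set against the gas phase; the barrier is counted from the minimum at the reactant end of the path; up to 0.5 kcal/mol counts as about the same. For closing this ring the calculation gives a barrier of 16.2 kcal/mol in the gas phase. Acetonitrile raises the barrier by 0.1 kcal/mol in the conductor-like model and lowers it by 0.4 kcal/mol in SMD: both count as about the same as in the gas phase. Toluene raises the barrier by 0.1 kcal/mol in the conductor-like model and lowers it by 0.4 kcal/mol in SMD: both count as about the same as in the gas phase. In the conductor-like model the barrier comes out about the same in acetonitrile and in toluene: 0.0 kcal/mol apart. By charge is meant the IAO charge. The labelled atoms are the six chain atoms C1, C2, C7, C5, C4 and O8, and at them C1-O8 forms, C2-C7 and C5-C4 rise to double bonds, and C1-C2, C7-C5 and C4-O8 drop to single bonds. Signs aside, the labelled atoms bear about as much charge at the transition state as at the reactant end of the path. Take 100 steps computed alike whose labelled atoms bear about as much charge, signs aside, at the transition state: acetonitrile in the conductor-like model lowers the barrier in 51 of them, leaves it about the same in 33 and raises it in 16; this step is among the 33 with about the same barrier; in SMD acetonitrile leaves this step's barrier about the same.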